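The bonds to be made and broken stand in `CC[C@@H:3](Cc1ccccc1)[C:7](=O)[CH:9]=[N+:6]=[N-:4]>>CC[C@@H:3](Cc1ccccc1)[CH:9]=[C:7]=O.[N:6]#[N:4]`: C3-C9 forms, C3-C7 breaks and C9-N6 breaks. As drawn, from left to right, this step is a Wolff rearrangement. On the left stands one molecule, the diazo ketone `CC[C@@H:3](Cc1ccccc1)[C:7](=O)[CH:9]=[N+:6]=[N-:4]`. Its carbonyl carbon C7 carries the oxygen and is bonded to two further carbons, C3 and C9. C3 is a stereocentre and bears a hydrogen, an ethyl group, a benzyl group and C7. C9 bears a hydrogen and the diazo group, in which N6 is bonded to C9 and to the terminal N4. N6 carries the formal positive charge, and N4 carries the formal negative charge. On the right stand two molecules. One is the ketene `CC[C@H:3]([CH:9]=[C:7]=O)Cc1ccccc1`, in which C9 and C7 are joined by a double bond and C7 and the oxygen by another. The bonding partners of C7 there are the oxygen and C9 alone. C9 in the ketene bears its hydrogen and C3, and C3 carries the ethyl group and the benzyl group as drawn. The other molecule is dinitrogen `[N:6]#[N:4]`, made up of N6 and N4 alone. C7-C9 rises to a double bond. N6-N4 is drawn double on the left and triple on the right. Neither product carries a formal charge. The geometries come from B3LYP-D3(BJ)/def2-SVP and stay the same at both levels; electronic energies in the gas phase are used throughout; each reaction energy is taken between the separate, relaxed molecules of the two sides. The reaction energy of this step is -29.9 kcal/mol at M06-2X/def2-TZVP, -31.3 kcal/mol at ωB97M-V/def2-TZVP: a shift of -1.4 kcal/mol. For this class (110 counted steps), shifts run from -1.6 kcal/mol to -1.2 kcal/mol in eight cases of ten, with a median of -1.4 kcal/mol; this step is among those counted and lies inside that span. With a further step of this class in hand, the reaction energy at ωB97M-V/def2-TZVP is estimated as the one at M06-2X/def2-TZVP less 1.4 kcal/mol, usually to within 0.2 kcal/mol (how far that span reaches from its median); what the margin covers is the shift's spread among the counted steps, not the error of either level. On this step -29.9 kcal/mol less 1.4 kcal/mol gives -31.3 kcal/mol, which is the value computed at ωB97M-V/def2-TZVP to the tenth.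

How often such an estimate holds was counted on some computed cases of the class; for further cases it may hold less often.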